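Notes for later. The 2-furyl member: `N#C[C:2]1=[C:1](c2ccco2)[C@H:3]2O[C@@H:7]1[CH:9]=[CH:6]2>>N#C[c:2]1[c:1](-c2ccco2)[cH:3]o[cH:7]1.[CH:6]#[CH:9]`. The 2-fluorophenyl member: `N#C[C:2]1=[C:1](c2ccccc2F)[C@H:3]2O[C@@H:7]1[CH:9]=[CH:6]2>>N#C[c:2]1[c:1](-c2ccccc2F)[cH:3]o[cH:7]1.[CH:6]#[CH:9]`. The two reactions drawn here belong to one class: read from left to right, each is a retro-Diels-Alder loss of an alkyne from a 7-oxanorbornadiene to a furan.

Same in both: the skeleton. Each reactant is a bicycle, a six-membered carbon ring with one oxygen bridging across it. C3 and C7 are the bridgehead carbons, each bonded to that oxygen and each carrying one hydrogen. Two carbon bridges run between them, C1-C2 and C9-C6, each drawn as a double bond. C2 carries the cyano group in both reactions, and C6 and C9 carry one hydrogen each.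

Two bonds break, C3-C6 and C7-C9, and none forms. The rest is redrawing: C1-C2 drops to a single bond, C3-C1 and C2-C7 rise to double bonds, and C9-C6 rises to a triple bond. The oxygen keeps its bonds to both bridgeheads.

The one change is the group on C1. The 2-furyl member has a furan ring there, bonded through the carbon beside its oxygen. The 2-fluorophenyl member has a benzene ring with fluorine on the carbon beside the point of attachment. C1 is in neither breaking bond, but it is bonded directly to C3, an end of C3-C6, so the changed group stands next to an atom that loses a bond.

Products: acetylene from C6 and C9, the same in both, and a furan ring made of the oxygen, C3, C1, C2 and C7, with the cyano group on C2 and the changed group on C1.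

The kind of energy and the medium stay the same throughout: electronic energy, in the gas phase; which barrier is the lower is said only for gaps over 1.0 kcal/mol; either member's barrier starts from the reactant at its lowest located minimum; the geometries come from B3LYP-D3(BJ)/def2-SVP for both levels. At B3LYP-D3(BJ)/def2-SVP the barrier is 40.2 kcal/mol for the 2-furyl member and 39.1 kcal/mol for the 2-fluorophenyl member; the 2-fluorophenyl member's is the lower by 1.1 kcal/mol. The 2-furyl member comes to a barrier of 38.5 kcal/mol at B3LYP-D3(BJ)/def2-TZVP, the 2-fluorophenyl member to one of 37.6 kcal/mol: the two lie 0.9 kcal/mol apart, too close to call. With the change of level the 2-furyl member's barrier moves by -1.7 kcal/mol and the 2-fluorophenyl member's by -1.5 kcal/mol; taken as the 2-fluorophenyl member's barrier less the 2-furyl member's, the gap is -1.1 kcal/mol at B3LYP-D3(BJ)/def2-SVP and -0.9 kcal/mol at B3LYP-D3(BJ)/def2-TZVP, a move of 0.2 kcal/mol. Among 202 counted pairs that 157 reactions of the class form, a gap moves by 0.2 kcal/mol in the median where a barrier moves by 1.6 kcal/mol (sizes alone), and by 0.4 kcal/mol or less in eight pairs of ten; of the 95 pairs whose gap is called at B3LYP-D3(BJ)/def2-SVP, the order is kept at B3LYP-D3(BJ)/def2-TZVP by 87, turned round by none and too close to call for 8; the count holds this pair too. Turning to a further pair of the class, the gap at B3LYP-D3(BJ)/def2-SVP stands for the gap at B3LYP-D3(BJ)/def2-TZVP, give or take 0.4 kcal/mol in eight cases of ten; against a gap's 0.2 kcal/mol, a barrier's own median move is 1.6 kcal/mol: twice as much or more; the 0.4 kcal/mol comes from the spread of the gaps' moves and holds nothing of the error of either level. For this pair the gap's move is 0.2 kcal/mol: within the 0.4 kcal/mol of eight in ten; the pair's order, called at B3LYP-D3(BJ)/def2-SVP, comes too close to call at B3LYP-D3(BJ)/def2-TZVP.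

How often such an estimate holds was counted on some computed cases of the class; for further cases it may hold less often.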